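Two bonds have to be made and one broken in `C[C:5]#[C:1]C.C[B:4](C)[Br:8]>>C/[C:5](=[C:1](\C)[Br:8])[B:4](C)C`: C5-B4 and C1-Br8 form, and B4-Br8 breaks. As drawn, from left to right, this step is a haloboration of an alkyne, boron and the halogen adding to one side over four centres. The alkyne has a triple bond between C5 and C1, and each of these two carbons carries one methyl group; neither bears a hydrogen. The boron partner is a neutral molecule with three groups on B4: two methyl groups and the bromine Br8. In the product, C5-C1 is drawn as a double bond. C5 now bears the dimethylboryl group beside its methyl group, and C1 bears Br8 beside its methyl group. B4 and Br8 stand on the same side of that double bond. The two methyl groups share the opposite side. Counted from the separated molecules: electronic energies, gas phase, geometries from B3LYP-D3(BJ)/def2-SVP throughout. At B3LYP-D3(BJ)/def2-SVP this step's barrier is 9.4 kcal/mol, at ωB97M-V/def2-TZVP 11.7 kcal/mol: a move by +2.3 kcal/mol. For that change the class's median is +4.2 kcal/mol over 53 steps computed alike; eight of ten lie between +2.6 kcal/mol and +4.9 kcal/mol; this step lies under the lower end of that span. Take the barrier at B3LYP-D3(BJ)/def2-SVP of a next step computed alike and add the median of its class; the barrier at ωB97M-V/def2-TZVP should lie within 1.6 kcal/mol of that: in the class itself that held for eight of ten or more of the steps. With nothing added this step's barriers at B3LYP-D3(BJ)/def2-SVP and at ωB97M-V/def2-TZVP lie 2.3 kcal/mol apart; once the median is added the distance is 1.9 kcal/mol (the sum: 13.6 kcal/mol): outside the allowance. This step belongs to the 53 steps counted.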